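`C[C:3](C)(C)[N@@H+:1](C)[O-:4]`

On N1 sit a tert-butyl group, attached through its central carbon C3, a methyl group, a hydrogen and O4, as the reaction is drawn: `C[C:3](C)(C)[N@@H+:1](C)[O-:4]>>C[C:3](C)(C)[O:4][NH:1]C`. A class here gathers steps in which the same bonds change; in this step a carbon-oxygen bond forms and a carbon-nitrogen bond breaks; its fellow members are steps that start from one molecule, from a public data set, recomputed here. Of a structure only the changing bonds, and which of them have an atom in common, decide on membership; 10 non-hydrogen atoms is the largest member's size. The reactant `C[N@@H+:1]([O-:4])[C:3](C)(C)C` is a single molecule that carries two formal charges as drawn. N1, with four bonds, bears the positive charge, and O4, whose only bonded neighbour is N1, bears the negative one. The four groups on N1 all differ, and the drawing gives N1 a definite configuration. C3 has three methyl groups and N1 as its four neighbours, and O4 is reached from C3 over two bonds, by way of N1. The two changing bonds have C3 in common: C3-N1 breaks and C3-O4 forms, in the same step. In the product `C[NH:1][O:4][C:3](C)(C)C`, which is drawn without formal charges, the new bond gives O4 a second neighbour, the tert-butyl carbon C3, and N1, now neutral, bears three bonds: to O4, to its methyl group and to its hydrogen. Measured from the minimum at the reactant end of the path, the two barriers share one level, B3LYP-D3(BJ)/def2-SVP, which also gave geometries and harmonic frequencies; the gas counts as ideal, 1 atm, 298.15 K; in this class one molecule passes through the saddle point. From electronic to Gibbs free energy a barrier adds three changes: zero-point energy, thermal enthalpy, and entropy times minus the temperature. A correction of -3.4 kcal/mol leads from this step's barrier of 59.4 kcal/mol in electronic energy to 56.0 kcal/mol in free energy. The entropy term alone comes to -1.0 kcal/mol: a single molecule keeps its translation and nearly all its rotation on the way to the saddle point. 137 steps of the class are counted: their median correction is -2.3 kcal/mol, and four of five run from -3.4 kcal/mol to -0.6 kcal/mol; this step's correction lies at the lower end of that range. The rule to carry over: electronic barrier less 2.3 kcal/mol gives the barrier in free energy, within 1.7 kcal/mol for at least four in five counted steps. What the median correction gives here, 57.1 kcal/mol, misses the computed 56.0 kcal/mol by 1.1 kcal/mol: inside the margin.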